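Notes to self on `CCC[CH2:4][OH:9].Fc1cccc([N:6]=[CH2:2])c1>>CCC[CH:4]=[O:9].Fc1cccc([NH:6][CH3:2])c1`.

Seeing these structures, the forecaster pictured H4 leaving C4 as a hydride for C2 and H9 leaving O9 as a proton for N6.

As drawn, from left to right, this step is an uncatalysed transfer of two hydrogens from an alcohol to an imine.

Partner A is `CCC[CH2:4][OH:9]`, which bears C4, H4, H9 and O9, and partner B is `[CH2:2]=[N:6]c1cccc(F)c1`, which bears C2 and N6.

Reading the drawing: H4-C2 and H9-N6 form, while H4-C4 and O9-H9 break. C4-O9 rises to a double bond and C2-N6 drops to a single bond. C4 carries the propyl chain, O9, H4 and one further hydrogen. C2 is a methylene end, joined to N6 by a double bond in the drawn reactant. N6 also carries the aryl ring, and that ring has one fluorine.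

Back to the reasoning from the structures. The forecaster reasoned that with no catalyst both hydrogens would have to move in the same transition state, and that this would be costly. It thought the hydride would have to leave a carbon only modestly activated by its oxygen. It expected the proton to go to a nitrogen with its lone pair partly delocalized into the ring. The propyl chain was expected to help the incipient carbonyl only slightly. The forecaster argued that the fluorinated ring would make C2 a better hydride acceptor and N6 a poorer proton acceptor, and that these two effects would largely cancel. It reasoned that nitrogen would be the better base and that the barrier should sit a little below that of an alcohol-to-carbonyl exchange.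

On geometry, the hydride should sit close to midway between C4 and C2. The forecaster reasoned that the proton would be more advanced, since nitrogen should be the stronger base and the developing carbonyl should loosen O9-H9. It concluded that the transition state would lie in the middle of the path.

Now the calculation, beginning with the frontier orbitals of the pair: the gap from the HOMO of partner B to the LUMO of partner A at B3LYP-D3(BJ)/def2-SVP, 7.8 eV, is larger than the gap from the HOMO of partner A to the LUMO of partner B at B3LYP-D3(BJ)/def2-SVP, 5.8 eV.

Unless the sentence names something else, read every energy as electronic energy at ωB97M-V/def2-TZVP on geometries from B3LYP-D3(BJ)/def2-SVP in the gas phase and every barrier as measured from the separated molecules.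

Across the whole step, the calculation has a -13.3 kcal/mol reaction energy between the separate, relaxed molecules of the two sides, in electronic energy at ωB97M-V/def2-TZVP//B3LYP-D3(BJ)/def2-SVP in the gas phase.

The climb to the saddle point comes to a barrier of 25.4 kcal/mol above the separated molecules, in electronic energy at ωB97M-V/def2-TZVP//B3LYP-D3(BJ)/def2-SVP in the gas phase. The blind forecast of 33.0 kcal/mol for the barrier in electronic energy above the separated molecules at ωB97M-V/def2-TZVP//B3LYP-D3(BJ)/def2-SVP in the gas phase lies 7.6 kcal/mol over the calculated value.

Geometry next, with the carbon that takes H4. The optimised structures have an H4-C2 distance of 1.11 Å at the product end of the path and an H4-C2 distance of 1.49 Å at the transition state. The forecast of 1.45 Å for H4-C2 is 0.04 Å shorter than the calculated value and counts as a hit.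

At the nitrogen, the computed structures show an H9-N6 distance of 1.02 Å at the product end of the path and an H9-N6 distance of 1.20 Å at the transition state. The forecast of 1.25 Å for H9-N6 is 0.05 Å longer than the calculated value and counts as a hit.

The two breaking bonds deserve the same look. On the carbon side of the alcohol there is an H4-C4 distance of 1.11 Å at the reactant end of the path and an H4-C4 distance of 1.28 Å at the transition state. The hydroxyl group has an O9-H9 distance of 0.98 Å at the reactant end of the path and an O9-H9 distance of 1.27 Å at the transition state.

Lengths alone leave one question open: how far has each bond come at the saddle point? The charges are IAO charges and the bond orders are of Wiberg's kind, in the IAO basis, at B3LYP-D3(BJ)/def2-SVP. The bond order of H9-N6 at the transition state, 0.52, is larger than that of H4-C2, 0.36, and the bond order of H4-C4 at the transition state, 0.57, is larger than that of O9-H9, 0.37. H4-C2 has made 38% of its change in bond order at the transition state, and H4-C4 has made 40% of its change in bond order. H9-N6 has made 56% of its change in bond order, and O9-H9 has made 56% of its change in bond order. The four forming and breaking bonds have made 47% of their change in bond order on average, and the calculation assigns a synchronicity of 0.88 at the transition state. Along the path the bonds change in one stage.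

Concerning the position of the saddle point on the path, the blind forecast that the transition state would be central holds: the transition state is central.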